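`[cH:8]1[cH:7][n:4][n:6][cH:5][n:11]1.CS[C:2](C)=[CH2:1]>>CS[C@:2]1(C)[C@H:7]2[CH:8]=[N:11][C@H:5]([N:6]=[N:4]2)[CH2:1]1`

`[cH:8]1[cH:7][n:4][n:6][cH:5][n:11]1.C[C:2](C=O)=[CH2:1]>>C[C@@:2]1(C=O)[C@H:7]2[CH:8]=[N:11][C@H:5]([N:6]=[N:4]2)[CH2:1]1`

Taken from left to right as drawn, each of the two reactions is a Diels-Alder reaction of an azine with an alkene or allene.

Same in both the methylthio member and the formyl member: the left-hand side holds the six-membered ring C8-C7-N4-N6-C5-N11, with its three nitrogens, plus an alkene with the double bond C2-C1, where C1 is a methylene end and C2 carries a methyl group. The right-hand side is one bicyclic molecule. Two bonds form, C7-C2 and C5-C1, and no bond is drawn as broken outright. C7 and C5 are the bridgeheads on the right, linked by three bridges: C8-N11, N4-N6 and C2-C1. C2-C1 drops to a single bond. N4-N6 and C8-N11 are drawn double on the right, while C7-N4, N6-C5, C8-C7 and C5-N11 are drawn single there.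

The one changed group: the methylthio member has a methylthio group on C2, joined through sulfur, and the formyl member has a formyl group on C2, joined through its carbon. Either group sits right on an atom whose bonds change: on the left on the alkene carbon C2, on the right on the ring carbon C2, bonded to C1 and to the bridgehead C7.

Two reaction energies within 1.0 kcal/mol of each other are too close to call; otherwise the more negative one is named as the lower; neither the kind of energy nor the medium changes: each number is an electronic reaction energy in the gas phase; reactants and products keep the structures optimised at B3LYP-D3(BJ)/def2-SVP, at whichever level their energy is computed; right-hand side less left-hand side, taken between the separate, relaxed molecules of the two sides: that is either member's reaction energy.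

The methylthio member has a reaction energy of -11.2 kcal/mol at B3LYP-D3(BJ)/def2-SVP, the formyl member one of -9.6 kcal/mol, so that the methylthio member lies 1.6 kcal/mol lower.

At B3LYP-D3(BJ)/def2-TZVP the methylthio member shows a reaction energy of -4.9 kcal/mol, the formyl member one of -3.9 kcal/mol: a difference of 1.0 kcal/mol, too close to call.

The difference, the formyl member's reaction energy less the methylthio member's, is what a formal exchange would cost or give: the formyl member's reaction forwards together with the methylthio member's backwards.

Between B3LYP-D3(BJ)/def2-SVP and B3LYP-D3(BJ)/def2-TZVP the shifts in reaction energy are +6.3 kcal/mol for the methylthio member, +5.7 kcal/mol for the formyl member; the difference was +1.6 kcal/mol and becomes +1.0 kcal/mol: a change of 0.6 kcal/mol.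

For this class the count runs over 319 pairs, which draw on 277 reactions: the median sizes are 5.9 kcal/mol for the shift of a reaction energy and 0.6 kcal/mol for the change of a difference; in eight pairs out of ten the change stays at 1.2 kcal/mol or less; of 233 pairs with a lower member at B3LYP-D3(BJ)/def2-SVP, that member is still the lower at B3LYP-D3(BJ)/def2-TZVP in 206, the other one in none, and the call is too close in 27; this pair is one of the pairs counted for the class.

On a further pair from this class, take the difference at B3LYP-D3(BJ)/def2-TZVP to be its value at B3LYP-D3(BJ)/def2-SVP: within 1.2 kcal/mol of that value eight times out of ten; of the 233 ranked pairs the ranking survives in 206; one reaction energy alone shifts by 5.9 kcal/mol in the median, at least double the 0.6 kcal/mol of a difference; the 1.2 kcal/mol reflects how the differences scatter, not how accurate either level is.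

For this pair the rule is off by 0.6 kcal/mol, a miss within the 1.2 kcal/mol that covers eight pairs in ten; at B3LYP-D3(BJ)/def2-SVP the lower reaction energy belongs to the methylthio member; at B3LYP-D3(BJ)/def2-TZVP the call is too close.

How often such an estimate holds was counted on some computed cases of the class; for further cases it may hold less often.

B3LYP-D3(BJ)/def2-TZVP puts the reaction energies too high: on the same geometries ωB97M-V/def2-TZVP gives -14.4 kcal/mol for the methylthio member and -14.0 kcal/mol for the formyl member.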